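The reaction as drawn for the first member is `CC[C:1]#[N+:6][CH2-:3].C[C:9]#[C:7]C1OCCO1>>CC[C:1]1=[N:6][CH2:3][C:9](C)=[C:7]1C1OCCO1`. One partner is `CC[C:1]#[N+:6][CH2-:3]`, with an ethyl group on C1, a methylene end at C3, and N6 between these two carbons. The other partner is the alkyne `C[C:9]#[C:7]C1OCCO1`. Its C9 carries a methyl group and its C7 carries the 1,3-dioxolan-2-yl ring.

The second member is `CC[C:1]#[N+:6][CH2-:3].C[C:9]#[C:7]CC#N>>CC[C:1]1=[N:6][CH2:3][C:9](C)=[C:7]1CC#N`. The same two carbons of the alkyne are involved, the methyl group stays on C9, and a cyanomethyl group now stands on C7. That is the one change between the two reactions.

The bonds that form are C1-C7 and C3-C9. The varied group therefore sits directly on an atom that gains a bond, and next to C9, the atom that gains the other one. Two questions are open. Does the exchange on C7 alter the barrier? And does it show at the new bond on C7, at the new bond on C9, or at both?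

The barrier comes now. The setting, unless another is named: electronic energy, ωB97M-V/def2-TZVP//B3LYP-D3(BJ)/def2-SVP, the gas phase, with a barrier measured from the complex of the two partners. In the calculation, going from the cyanomethyl member to the 1,3-dioxolan-2-yl member lowers the barrier in electronic energy above the complex of the two partners at ωB97M-V/def2-TZVP//B3LYP-D3(BJ)/def2-SVP in the gas phase by 1.4 kcal/mol, from 12.8 kcal/mol to 11.4 kcal/mol.

What do the transition states look like? The bond orders are of Wiberg's kind, in the IAO basis, at B3LYP-D3(BJ)/def2-SVP. The bond on the substituted carbon is the natural place to begin: C1-C7 at the transition state of the 1,3-dioxolan-2-yl member, 2.42 Å, is shorter than that bond at the transition state of the cyanomethyl member, 2.46 Å.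

What of the other new bond, the one on the carbon with the methyl group? C3-C9 at the transition state of the cyanomethyl member, 2.48 Å, is shorter than that bond at the transition state of the 1,3-dioxolan-2-yl member, 2.57 Å.

How do the two bonds stand against each other within one member? For the cyanomethyl member, C1-C7 at the transition state of the cyanomethyl member, 2.46 Å, and C3-C9, 2.48 Å, are about the same. As for progress, C3-C9 and C1-C7 are about equally far along at the transition state of the cyanomethyl member. Turning to the 1,3-dioxolan-2-yl member, C3-C9 at the transition state of the 1,3-dioxolan-2-yl member, 2.57 Å, is longer than C1-C7, 2.42 Å. Its progress reads differently from its distances: at the transition state of the 1,3-dioxolan-2-yl member, C3-C9 and C1-C7 are about equally far along.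

Where on the path do these saddle points stand, and how evenly do the bonds change? Here the transition state is early in both members, and the two members are about the same in the mean share of their change in bond order that the two forming bonds have made and the synchronicity, all at the transition state.

Where does each path end? The cyanomethyl member comes to a reaction energy for the cyanomethyl member of -91.9 kcal/mol in electronic energy between the minima at the two ends of the path at ωB97M-V/def2-TZVP//B3LYP-D3(BJ)/def2-SVP in the gas phase. The 1,3-dioxolan-2-yl member comes to a reaction energy for the 1,3-dioxolan-2-yl member of -92.9 kcal/mol in electronic energy between the minima at the two ends of the path at ωB97M-V/def2-TZVP//B3LYP-D3(BJ)/def2-SVP in the gas phase.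

How does the barrier go with the C3-C9 distance at the transition state?

In this pair the lower barrier in electronic energy above the complex of the two partners at ωB97M-V/def2-TZVP//B3LYP-D3(BJ)/def2-SVP in the gas phase goes with the longer C3-C9 distance at the transition state.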